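`CO[C:5](=[S:6])[O:8][c:1]1ccc(-c2ccccn2)cc1`

The bonds to be made and broken, C1-S6 and C1-O8, belong to the reaction `CO[C:5](=[S:6])[O:8][c:1]1ccc(-c2ccccn2)cc1>>CO[C:5]([S:6][c:1]1ccc(-c2ccccn2)cc1)=[O:8]`. As drawn, from left to right, this step is a 1,3 shift of an aryl group from oxygen to sulfur in O-aryl thiono compounds. The molecule on the left is built around the carbon C5, which has three partners: the oxygen of a methoxy group, S6 by a double bond, and O8 by a single bond. O8 links C5 to C1, a carbon of a six-membered benzene ring, and S6 has C5 as its one partner. The molecule on the right is an isomer of it, again built around C5 with its methoxy group, but here O8 is the atom with C5 as its one partner, and S6 is the link between C5 and C1. On the product side C1-S6 is the new bond, and C1-O8 is gone. C5-S6 drops to a single bond, and O8-C5 rises to a double bond. C5 is a thiocarbonyl carbon on the left and a carbonyl carbon on the right. C1 is a ring carbon with no hydrogen, and each of its two ring neighbours bears one hydrogen. At the para position to C1 the benzene ring carries a pyridine ring, attached through the pyridine carbon next to its nitrogen. Both molecules are neutral, and neither carries a formal charge on any atom. A reaction energy is the difference between the reactant and the product, each at its lowest located minimum; electronic energies in the gas phase are used throughout; one set of geometries, optimised at B3LYP-D3(BJ)/def2-SVP, serves both levels. From M06-2X/def2-TZVP to ωB97M-V/def2-TZVP this step's reaction energy goes from -13.6 kcal/mol to -14.8 kcal/mol: the reaction energy shifts by -1.2 kcal/mol. Among the 253 steps counted for this class, the median shift is -1.2 kcal/mol and eight of ten fall between -1.5 kcal/mol and -1.1 kcal/mol; this step is among those counted and lies inside that span. On a further step of the class, the estimate of the reaction energy at ωB97M-V/def2-TZVP is the value at M06-2X/def2-TZVP less 1.2 kcal/mol; 0.3 kcal/mol is the margin, that span's farthest reach from its median; the margin tells how well the one level can stand in for the other in this class, not how accurate either is. On this step -13.6 kcal/mol less 1.2 kcal/mol gives -14.8 kcal/mol, which is the value computed at ωB97M-V/def2-TZVP to the tenth; without the median shift the two values lie 1.2 kcal/mol apart.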